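`COC(OC)[C:8](=[O:3])[CH:6]=[C:9]=[O:10].C1C[C:4](=[O:7])C1`

Each reaction pairs cyclobutanone, `[O:7]=[C:4]1CCC1`, with a ketene that carries an acyl group. The chain O3, C8, C6, C9 runs from the acyl oxygen to the ketene carbon C9, which is double-bonded to O10, and the carbonyl of cyclobutanone supplies C4 and O7. The new bonds are O3-C4 and C9-O7, and the product has a six-membered ring. The one difference stands on C8: a dimethoxymethyl group in `COC(OC)[C:8](=[O:3])[CH:6]=[C:9]=[O:10]`, a 4-chlorophenyl group in `[O:10]=[C:9]=[CH:6][C:8](=[O:3])c1ccc(Cl)cc1`. C8 forms neither new bond, but it is bonded to O3, which does.

The forecaster reasoned that the barrier would depend mainly on how electrophilic C9 is and on how much conjugation stabilises the ketene in its ground state. The 4-chlorophenyl ring was expected to conjugate with the acyl carbonyl, to lower the energy of the reactant and to make C9 a poorer electrophile. The dimethoxymethyl group should offer no such conjugation, and its two oxygens should withdraw electron density inductively. The forecaster concluded that the dimethoxymethyl member would have the lower barrier, and that a definite gap would separate the two.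

Energies are given in electronic energy at ωB97M-V/def2-TZVP//B3LYP-D3(BJ)/def2-SVP in the gas phase, unless something else is named, and a barrier is counted from the separated molecules. On the order of the two barriers: the blind forecast that the dimethoxymethyl member would have the lower barrier does not hold: the barrier in electronic energy above the separated molecules at ωB97M-V/def2-TZVP//B3LYP-D3(BJ)/def2-SVP in the gas phase for the 4-chlorophenyl member, 2.5 kcal/mol, is lower than that for the dimethoxymethyl member, 3.6 kcal/mol. As for the size of the gap, the blind forecast of 2.0 kcal/mol for the gap by which the dimethoxymethyl member would lie below the other, both barriers taken in electronic energy above the separated molecules at ωB97M-V/def2-TZVP//B3LYP-D3(BJ)/def2-SVP in the gas phase, came out 3.1 kcal/mol too large. From one member to the other, the barrier in electronic energy above the separated molecules at ωB97M-V/def2-TZVP//B3LYP-D3(BJ)/def2-SVP in the gas phase of the dimethoxymethyl member lies 1.1 kcal/mol above that of the 4-chlorophenyl member.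

The group stands one bond from O3. The next bond to ask about is O3-C4. For this contact, O3-C4 at the transition state of the 4-chlorophenyl member, 2.24 Å, is longer than that bond at the transition state of the dimethoxymethyl member, 2.20 Å. The other new bond comes into view within each member. In the 4-chlorophenyl case, C9-O7 at the transition state of the 4-chlorophenyl member, 1.92 Å, is shorter than O3-C4, 2.24 Å. In the dimethoxymethyl case, C9-O7 at the transition state of the dimethoxymethyl member, 1.91 Å, is shorter than O3-C4, 2.20 Å.

Beyond the lengths stands the progress of the bonds. Bond orders are Wiberg bond orders in the IAO basis, at B3LYP-D3(BJ)/def2-SVP. The two members are about the same in the C9-O7 distance, the share of its change in bond order that O3-C4 has made and the share of its change in bond order that C9-O7 has made, all at the transition state. Along the path, the transition state is early in both members.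

Where the step ends, the reaction energy in electronic energy between the separate, relaxed molecules of the two sides at ωB97M-V/def2-TZVP//B3LYP-D3(BJ)/def2-SVP in the gas phase for the 4-chlorophenyl member, -29.3 kcal/mol, is lower than that for the dimethoxymethyl member, -28.1 kcal/mol.

The barrier in electronic energy above the separated molecules at B3LYP-D3(BJ)/def2-SVP in the gas phase for the dimethoxymethyl member, -0.8 kcal/mol, is higher than that for the 4-chlorophenyl member, -2.9 kcal/mol.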